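Start at the reactant end of the path, before any bond has started to change. The step as drawn is `F[C:1]1=[CH:6][C@@H:2](c2ccccc2)[N:3]=[N:8][CH2:7]1>>F[C:1](/[CH:6]=[CH:2]\c1ccccc1)=[CH2:7].[N:3]#[N:8]`.

As drawn, from left to right, this step is a retro-Diels-Alder loss of dinitrogen from a 3,6-dihydropyridazine to a diene.

What is the starting molecule? It is a six-membered ring, and its atoms run C1, C6, C2, N3, N8, C7 and back to C1. Four of them are carbons and two are nitrogens. N3 and N8 are neighbours, joined by a double bond. C1 and C6 are joined by the other double bond of the ring. C2 and C7 are the two saturated ring carbons, and each of them holds one of the two nitrogens.

What sits on these atoms? C1 bears the fluorine atom. Its neighbour C6 bears one hydrogen. C2 bears the phenyl group and one hydrogen, and it is the one stereocentre of the molecule as drawn. C7 is a methylene carbon with two hydrogens, and it stands next to the fluorine-bearing C1. N3 and N8 bear no substituent.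

Which bonds break? Two of them: C2-N3 and C7-N8, both single bonds of the ring between carbon and nitrogen. Losing both opens the ring and frees the two nitrogens from the carbon frame. No new connection between atoms appears anywhere in the step: every bond of the products already joins the same two atoms in the reactant.

What becomes of the bonds that remain? N3-N8 rises to a triple bond. C2-C6 rises to a double bond. C1-C7 rises to a double bond. C1-C6 drops to a single bond.

What is left at the product end? The two nitrogens leave as `N#N`. The carbon product is the diene `[CH2:7]=[C:1](F)/[CH:6]=[CH:2]\c1ccccc1`, an open chain that runs C7, C1, C6, C2, with a methylene end at C7. The fluorine atom stays on C1 and the phenyl group stays on C2, at the other end of the chain.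

How far along the path between these two ends does the saddle point lie, and where does that stand among steps of the same class?

A bond's progress is the share made of its change in Wiberg bond order from end to end of the path; the energies, electronic, in the gas phase, at B3LYP-D3(BJ)/def2-SVP, count from the minimum at the reactant end of the path. 9.1 kcal/mol is the barrier, -35.5 kcal/mol the reaction energy. At the saddle point C2-N3 measures 1.90 Å (bond order 0.53) and C7-N8 measures 1.76 Å (bond order 0.64).

At the saddle point the two breaking bonds have come 38% of their way on the mean; its class, 274 steps computed alike, has a median of 38%, with eight of ten from 35% to 41%: this step lies inside that span. Halved at the median of their reaction energies, -31.5 kcal/mol, these steps show a median of 38% at the saddle points of the more downhill half and of 39% in the other half: within a point of each other: in this class the two halves do not part; this step is of the more downhill half. Three classes, computed alike and ordered by their median reaction energies, each with that median and, behind it, the median of how far the bonds have come at its saddle points: this step's own class, 274 steps: -31.5 kcal/mol, 38%; 90 steps of the kind a [3,3]-sigmatropic rearrangement of an allylic imidate to an amide (the Overman type): -19.1 kcal/mol, 45%; 408 steps of the kind a cheletropic loss of sulfur dioxide from a 3-sulfolene to a diene: +1.1 kcal/mol, 54%. Within 3 points of the median of this step's class: there lie eight of ten or more of its steps, and so much a next step of the class has to allow for. At the more reliable ωB97M-V/def2-TZVP the median reaction energy for the cheletropic loss of sulfur dioxide from a 3-sulfolene to a diene would be about +14 kcal/mol in place of +1.1 kcal/mol.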